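Let us copy the line onto the board: `C1CC[CH:7]=[C:5]([CH:4]=[CH2:6])C1.CC(=O)[C:9]#[CH:3]>>CC(=O)[C:9]1=[CH:3][CH2:6][CH:4]=[C:5]2CCCC[C@@H:7]21`.

The forecaster thought at once of a ring closing across the triple bond, with both new bonds forming in a single event. The step drawn here, read from left to right, is a Diels-Alder reaction with an alkyne as the dienophile. Turning an acyl group about its bond to the alkyne carbon can give more than one saddle point, and only one of them is given here, so its barrier is not shown to be the lowest; in a check of twelve reactions of ester and ketone alkynes (b3lyp-d3bj with def2-svp, three starts each, one group turned) two or three were found, the next about as high as the lowest on ten. Partner A is `[CH2:6]=[CH:4][C:5]1=[CH:7]CCCC1`, which bears C4, C5, C6 and C7, and partner B is `[CH:3]#[C:9]C(C)=O`, which bears C3 and C9.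

We read the atoms off the drawing. C6 is the methylene end of the vinyl group, and C7 is the ring carbon at the other end of the diene, with C4 and C5 between them. C3 is the alkyne carbon that carries hydrogen, and C9 is the alkyne carbon that carries the acetyl group. Two bonds form, C6-C3 and C7-C9. C4-C5 rises to a double bond, C6-C4 and C5-C7 drop to single bonds, and C3-C9 drops from a triple to a double bond. The product has a new six-membered ring.

The forecaster reasoned that the acetyl group would polarise the triple bond and leave C3 as the electron-poor end. It assumed that the alkyl substitution on the diene would push electron density toward C6. The forecaster concluded that the C6-C3 pairing should dominate the orbital interaction. That bond was expected to be the more advanced of the two. C7-C9 should lag and stay clearly stretched at the saddle point.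

For the barrier, the forecaster judged that the alkyne would be an acceptable dienophile with some activation from its ketone. It assumed that the diene would pay a price to reach the arrangement it needs. The forecaster reasoned that the free energy should also carry the entropic cost of uniting two molecules at standard pressure. A single figure was expected to come from those terms.

The forecaster argued that the step should be strongly exergonic because two pi bonds would be traded for two sigma bonds and, mistakenly, because a conjugated dienone would form (in the drawn product only the C3-C9 double bond is conjugated with the ketone). It concluded that the transition state should be early, with long partial bonds and only slightly distorted partners.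

Now we turn to the calculation and take the saddle point bond by bond. At the methylene end the new bond finishes with C6-C3 measuring 1.50 Å at the product end of the path, and the optimised saddle point has C6-C3 measuring 2.01 Å at the transition state. The forecast of 2.15 Å for C6-C3 proved 0.14 Å too long, which counts as a hit. The ring-carbon end closes with C7-C9 measuring 1.51 Å at the product end of the path, and at the saddle point we read C7-C9 measuring 2.75 Å at the transition state. The forecast of 2.45 Å for C7-C9 proved 0.30 Å too short.

How far has each bond come? We agree on our terms before we answer: by bond order is meant the Wiberg bond order in the IAO basis, by charge the IAO charge, at B3LYP-D3(BJ)/def2-SVP. The new bonds stand at a C6-C3 bond order of 0.45 at the transition state and a C7-C9 bond order of 0.14. Inside the old diene we find a C4-C5 bond order of 1.29, a C6-C4 bond order of 1.46 and a C5-C7 bond order of 1.56. The alkyne unit shows a C3-C9 bond order of 2.41. C6-C3 has made 43% of its change in bond order, and C7-C9 has made 14% of its change in bond order. The two forming bonds have made 28% of their change in bond order on average, with a synchronicity of 0.49 at the transition state. The blind forecast that the transition state would be early holds: this is an early transition state. Along the path the bonds change in one stage, and along the path C7-C9 lags behind C6-C3.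

What about the electrons between the two partners? Partner A has given up 0.19 e of charge at the transition state, and partner B has taken up 0.19 e of charge at the transition state. On the board we pair the frontier orbitals: partner A offers the HOMO of partner A at -6.0 eV at B3LYP-D3(BJ)/def2-SVP, and partner B offers the LUMO of partner B at -1.8 eV at B3LYP-D3(BJ)/def2-SVP. The gap from the HOMO of partner B to the LUMO of partner A at B3LYP-D3(BJ)/def2-SVP, 6.8 eV, is larger than the gap from the HOMO of partner A to the LUMO of partner B at B3LYP-D3(BJ)/def2-SVP, 4.3 eV.

That leaves the energies, and we fix the convention for them here: the level is ωB97M-V/def2-TZVP//B3LYP-D3(BJ)/def2-SVP in the gas phase, the energies are given in free energy (low modes after Grimme, 1 atm) and a barrier is counted from the separated molecules, unless something else is named. We look at what the saddle point costs each partner: the 14.7 kcal/mol of electronic energy to distort partner A, the 11.6 kcal/mol of electronic energy to distort partner B and the electronic interaction energy of -16.8 kcal/mol between them add up to the barrier of 9.5 kcal/mol in electronic energy above the separated molecules at B3LYP-D3(BJ)/def2-SVP in the gas phase. Across the whole step the calculation gives a reaction energy of -48.1 kcal/mol at ωB97M-V/def2-TZVP//B3LYP-D3(BJ)/def2-SVP in the gas phase, in free energy (low modes after Grimme, 1 atm), between the separate, relaxed molecules of the two sides.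

The climb in free energy is our final question. In the calculation, keeping the structures of the saddle point and of the minima on both sides as B3LYP-D3(BJ)/def2-SVP gave them, the barrier in free energy (low modes after Grimme, 1 atm) above the separated molecules in the gas phase is 24.1 kcal/mol at B3LYP-D3(BJ)/def2-SVP, 32.5 kcal/mol at B3LYP/6-31G(d), 32.4 kcal/mol at M06-2X/def2-TZVP, 31.9 kcal/mol at ωB97X-D/def2-TZVP and 32.8 kcal/mol at ωB97M-V/def2-TZVP. The blind forecast of 27.0 kcal/mol for the barrier in free energy (low modes after Grimme, 1 atm) above the separated molecules at ωB97M-V/def2-TZVP//B3LYP-D3(BJ)/def2-SVP in the gas phase proved 5.8 kcal/mol too low.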